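`C[C:8](=[O:7])[N:2](C)[Si:3](C)(C)c1cccnc1>>C/[C:8]([O:7][Si:3](C)(C)c1cccnc1)=[N:2]\C`

`C[C:8](=[O:7])[N:2](C)[Si:3](C)(C)c1ccoc1>>C/[C:8]([O:7][Si:3](C)(C)c1ccoc1)=[N:2]\C`

The two reactions drawn here belong to one class: read from left to right, each is a 1,3-shift of a silyl group from nitrogen to oxygen.

In the 3-pyridyl member and the 3-furyl member alike, the reactant is an acetamide with a silyl group on its nitrogen. C8 is the carbonyl carbon: it carries a methyl group, a double bond to O7 and a single bond to N2. N2 carries a methyl group and Si3, and Si3 carries two methyl groups and one ring. In both reactions the Si3-O7 bond forms and the Si3-N2 bond breaks. In the same step, N2-C8 rises to a double bond and C8-O7 drops to a single bond. The one group that is changed is the ring on Si3, and no bond of that ring changes in the drawing. The 3-pyridyl member has a six-membered ring with one nitrogen atom; the 3-furyl member has a five-membered ring with one oxygen atom. In each, the ring carbon bonded to Si3 is separated from that ring heteroatom by one carbon atom. The group sits directly on Si3, the atom that gains the bond to O7 and loses the bond to N2. The products are silyl imidates: O7 links C8 to Si3, and N2, with its methyl group, is doubly bonded to C8.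

The numbers compared are electronic energies at B3LYP-D3(BJ)/def2-SVP; two barriers that lie 1.0 kcal/mol or less apart count as too close to call; the zero of both barriers is the reactant at its lowest located minimum; each structure is the one optimised in the gas phase, with the solvent model added by a single-point calculation.

The 3-pyridyl member comes to a barrier of 16.9 kcal/mol in the gas phase, the 3-furyl member to one of 18.3 kcal/mol; the 3-pyridyl member's is the lower by 1.4 kcal/mol.

For the 3-pyridyl member the barrier in a conductor-like polarizable continuum model of toluene is 16.9 kcal/mol, for the 3-furyl member it is 18.2 kcal/mol, a gap of 1.3 kcal/mol with the 3-pyridyl member as the lower.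

Between the gas phase and the conductor-like model of toluene the two barriers move by 0.0 kcal/mol (the 3-pyridyl member) and -0.1 kcal/mol (the 3-furyl member); taken as the 3-furyl member's barrier less the 3-pyridyl member's, the gap is +1.4 kcal/mol in the gas phase and +1.3 kcal/mol in the conductor-like model of toluene, a move of 0.1 kcal/mol.

Among 244 counted pairs that 171 reactions of the class form, 0.4 kcal/mol is the median size of a barrier's move and 0.1 kcal/mol that of a gap's; eight of ten gaps move by 0.3 kcal/mol or less; of the 162 pairs whose gap is called in the gas phase, the order in the conductor-like model of toluene is the same in 155, the reverse in none and too close to call in 7; this pair is among those counted.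

If a further pair of this class is in question, the gap in the gas phase carries over to the conductor-like model of toluene as it is, within 0.3 kcal/mol in eight cases of ten; a single barrier is another matter: its median move, 0.4 kcal/mol, is at least twice the gap's, 0.1 kcal/mol; these numbers are on the change of medium alone, not on how true the continuum model is.

This pair's gap moves by 0.1 kcal/mol, within the allowance of 0.3 kcal/mol; and the order stands: the lower barrier is the 3-pyridyl member's in the gas phase and in the conductor-like model of toluene.

How often such an estimate holds was counted on some computed cases of the class; for further cases it may hold less often.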